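In `CC[C:9](CC)([CH2:5]C(C)=O)[Se@@:7](C)=[O:6]>>CC[C:9](CC)=[CH:5]C(C)=O.C[Se:7][OH:6]`, the bond H5-O6 has to be made and the bonds H5-C5 and C9-Se7 have to be broken.

As drawn, from left to right, this step is a selenoxide syn elimination.

The reactant `CC[C:9](CC)([CH2:5]C(C)=O)[Se@@:7](C)=[O:6]` is built around C9, which carries two ethyl groups, Se7 and C5. Se7 bears a methyl group and O6, and the drawing gives it a double bond to O6 and a fixed configuration. C5 is a methylene carbon: it holds H5, a second hydrogen and an acetyl group. H5 passes from C5 to O6, and Se7 leaves C9. C5-C9 rises to a double bond. One product, `CC[C:9](=[CH:5]C(C)=O)CC`, is an alkene with a ketone group: C5 holds the acetyl group and one hydrogen, and C9 holds the two ethyl groups. The other product, `C[Se:7][OH:6]`, has Se7 bonded to its methyl group and, now by a single bond, to O6, and O6 carries the former H5.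

No structure was relaxed in a solvent model: each such model acts on the gas-phase geometries as they are; barriers are heights above the reactant at its lowest located minimum; the barriers told here are electronic energies, all at B3LYP-D3(BJ)/def2-SVP. The barrier of this step is 11.8 kcal/mol in the gas phase, 13.2 kcal/mol in a conductor-like polarizable continuum model of acetonitrile: a change of +1.4 kcal/mol. Across the 134 steps counted in this class, this change of medium moves the barrier by +2.1 kcal/mol in the median; +0.8 kcal/mol to +3.0 kcal/mol covers eight of ten steps; this step, itself counted, lies within that span. For a further step that belongs to this class, to get the barrier in the conductor-like model of acetonitrile, add 2.1 kcal/mol to the one in the gas phase; the margin that goes with the estimate is 1.3 kcal/mol, the span's greatest distance from the median; what the margin covers is the shift's spread among the counted steps, not a model's error; more than half of the median shift is margin here (1.3 kcal/mol of 2.1 kcal/mol): the direction carries to a further step, the size much less so. For the step at hand, 11.8 kcal/mol plus 2.1 kcal/mol gives 13.9 kcal/mol; in the conductor-like model of acetonitrile the calculation finds 13.2 kcal/mol, so that 0.7 kcal/mol lies between the two, inside the margin; the barrier in the gas phase, left as it is, lies 1.4 kcal/mol from the value computed in the conductor-like model of acetonitrile.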